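Notes to self on one step, drawn with atom labels so I can come back to it later: `F[C@H:2]([CH:4]=[CH2:8])[CH2:3][C:5](Cl)=[CH2:9]>>F/[CH:2]=[CH:4]\[CH2:8][CH2:9][C:5](Cl)=[CH2:3]`.

The forecaster thought of one cyclic array of electrons running through six atoms. Let me trace those atoms on the drawing myself. C2 carries the fluorine and is joined to C3 and C4. C4 is double-bonded to C8, a methylene end. C3 is joined to C5, and C5 carries the chlorine and is double-bonded to C9, the other methylene end. So the chain runs C8, C4, C2, C3, C5, C9, and its two ends are C8 and C9.

Now the right side of the drawing. C8-C9 forms and C2-C3 breaks. C4-C2 rises to a double bond and C3-C5 rises to a double bond, while C8-C4 drops to a single bond and C5-C9 drops to a single bond. The fluorine now stands on a double-bonded carbon, C2, and the chlorine stays on a double-bonded carbon, C5.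

The step drawn here, read from left to right, is a Cope rearrangement.

So much for the drawing; the forecaster's picture comes next. The forecaster pictured a boat, with the two three-carbon halves eclipsed over each other. The forecaster reasoned that repulsion between the central carbons C4 and C5 would burden this boat. Eclipsing along C8-C9 and C2-C3 should add to that burden. The forecaster judged that this burden should decide its figure for the barrier.

The forecaster thought the two halogens would shape the geometry. It reasoned that the chlorine on C5 could delocalize electron density and would pull the two partial bonds inward. It reasoned that the fluorine on C2 would weaken and polarize C2-C3, and that this bond should be rather stretched. The forecaster expected the bond between the unsubstituted ends C8 and C9 to be still long. It argued that the two partial bonds should stay close in length in a synchronous cyclic shift. It concluded that the transition state would be central, with C2-C3 a touch shorter than C8-C9.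

Now to the calculation. Energies are given in electronic energy at PBE0-D3(BJ)/def2-SVP//B3LYP-D3(BJ)/def2-SVP in the gas phase and a barrier is counted from the minimum at the reactant end of the path, unless something else is named. The path computed for this step runs through the boat saddle point, though the chair is lower in energy. The overall balance of the step is a reaction energy of -1.5 kcal/mol at PBE0-D3(BJ)/def2-SVP//B3LYP-D3(BJ)/def2-SVP in the gas phase, in electronic energy, between the minima at the two ends of the path. How high is the climb? The calculation puts it at a barrier of 39.6 kcal/mol at PBE0-D3(BJ)/def2-SVP//B3LYP-D3(BJ)/def2-SVP in the gas phase, in electronic energy, above the minimum at the reactant end of the path. The blind forecast of 39.0 kcal/mol for the barrier in electronic energy above the minimum at the reactant end of the path at PBE0-D3(BJ)/def2-SVP//B3LYP-D3(BJ)/def2-SVP in the gas phase turned out 0.6 kcal/mol too low, which counts as a hit. On the form of the profile, the path runs in one stage.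

Next the geometry, one bond at a time, each length kept beside its own end value. Take the breaking bond: the optimised structures give C2-C3 at 1.54 Å at the reactant end of the path and then C2-C3 at 2.14 Å at the transition state. The forecast of 2.12 Å for C2-C3 turned out 0.02 Å too short, which counts as a hit. On the forming side the end value is C8-C9 at 1.54 Å at the product end of the path, set against C8-C9 at 2.18 Å at the transition state. The forecast of 2.20 Å for C8-C9 turned out 0.02 Å too long, which counts as a hit.

What remains is the electronic side of the ring. The charges are IAO charges and the bond orders are of Wiberg's kind, in the IAO basis, at B3LYP-D3(BJ)/def2-SVP. The two bonds in play carry C8-C9 with a bond order of 0.41 at the transition state and C2-C3 with a bond order of 0.42. Around the ring the calculation has C4-C2 with a bond order of 1.41 and C3-C5 with a bond order of 1.43. Beside them stand C8-C4 with a bond order of 1.47 and C5-C9 with a bond order of 1.45. How far have the two drawn changes come? C8-C9 has made 41% of its change in bond order, and C2-C3 has made 56% of its change in bond order. For the pair, the two forming and breaking bonds have made 49% of their change in bond order on average. Turning to where the saddle point stands on the path, the blind forecast that the transition state would be central holds: this is a central transition state.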